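Begin with the drawing, and trust nothing beyond it yet. The methyl member reads `[CH:6]#[N+:8][S-:3].C[CH:4]=[O:2]>>C[C@@H:4]1[S:3][N:8]=[CH:6][O:2]1`. The hydrogen member reads `[CH:6]#[N+:8][S-:3].[CH2:4]=[O:2]>>[CH:6]1=[N:8][S:3][CH2:4][O:2]1`. In both, `[CH:6]#[N+:8][S-:3]` carries a hydrogen on C6, has N8 in the middle and ends in S3, with a formal positive charge on N8 and a formal negative charge on S3. The reacting carbon of the other molecule is C4, doubly bonded to O2. In `C[CH:4]=[O:2]`, C4 bears a methyl group and a hydrogen; in `[CH2:4]=[O:2]`, it bears two hydrogens. That is the whole difference. Two bonds form, C6-O2 and S3-C4, while O2-C4 drops to a single bond and C6-N8 drops from a triple to a double bond. The product `C[C@H:4]1[O:2][CH:6]=[N:8][S:3]1` is a five-membered ring. The methyl group stands on an atom that takes on a new bond, S3-C4, and next to O2, the atom that takes on the other new bond.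

What has to be known? How high is the barrier in each member? What does the bond at C4 look like at each transition state? What does the bond at O2 look like? Where does each reaction end? A drawing settles none of these.

For the energies that come, the level is ωB97M-V/def2-TZVP//B3LYP-D3(BJ)/def2-SVP in the gas phase and the energies are given in electronic energy, unless something else is named; a barrier is counted from the separated molecules. Going from the hydrogen member to the methyl member raises the barrier in electronic energy above the separated molecules at ωB97M-V/def2-TZVP//B3LYP-D3(BJ)/def2-SVP in the gas phase by 2.7 kcal/mol, from 3.5 kcal/mol to 6.2 kcal/mol.

A barrier alone names no bond, and the transition states have to be inspected one bond at a time. Start at the carbon that carries the group. S3-C4 at the transition state of the methyl member, 2.64 Å, is longer than that bond at the transition state of the hydrogen member, 2.59 Å. Then comes the bond at O2, one atom away from the group. The hydrogen member has C6-O2 measuring 1.98 Å at the transition state of the hydrogen member, and the methyl member has C6-O2 measuring 1.95 Å at the transition state of the methyl member.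

Lengths are one measure, and a sceptic wants a second. Bond orders are Wiberg bond orders in the IAO basis, at B3LYP-D3(BJ)/def2-SVP. How far have the forming bonds come on that scale? The mean share of their change in bond order that the two forming bonds have made at the transition state of the hydrogen member, 31%, and that at the transition state of the methyl member, 31%, are about the same. The transition state is early in both members. And how evenly do the two of them change? The hydrogen member comes to a synchronicity of 0.88 at the transition state of the hydrogen member, and the methyl member comes to a synchronicity of 0.93 at the transition state of the methyl member.

Where does each reaction end? The reaction energy in electronic energy between the separate, relaxed molecules of the two sides at ωB97M-V/def2-TZVP//B3LYP-D3(BJ)/def2-SVP in the gas phase for the hydrogen member, -46.2 kcal/mol, is lower than that for the methyl member, -42.4 kcal/mol.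

One doubt remains: does the gap between the barriers depend on the level of the energies? The barrier in electronic energy above the separated molecules at B3LYP-D3(BJ)/def2-SVP in the gas phase for the methyl member, 3.8 kcal/mol, is higher than that for the hydrogen member, 1.5 kcal/mol.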